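What stands around the atoms of the ring? The five-membered ring of `COC[C:6]1=[C:5](C)[N:7](c2ccccc2)[C:8](=[O:1])[C:9]1=[O:10]` holds N7, C8, C9, C6 and C5. N7 bears a phenyl group, C5 a methyl group and C6 a methoxymethyl group, and a double bond joins C5 to C6. C8 stands between N7 and C9. Each of these two carbons carries a carbonyl oxygen, O1 on C8 and O10 on C9.

Which bonds have to change? The step as drawn is `COC[C:6]1=[C:5](C)[N:7](c2ccccc2)[C:8](=[O:1])[C:9]1=[O:10]>>COC[C:6](/[C:5](C)=[N:7]/c1ccccc1)=[C:9]=[O:10].[C-:8]#[O+:1]`. As drawn, from left to right, this step is a loss of carbon monoxide from a pyrrole-2,3-dione to an imidoylketene. Two bonds break, N7-C8 and C8-C9, and C8 leaves with O1 as `[C-]#[O+]`. What remains of the ring is the open chain `COC[C:6](=[C:9]=[O:10])/[C:5](C)=[N:7]/c1ccccc1`. In that chain N7-C5 rises to a double bond, C6-C5 drops to a single bond and C9-C6 rises to a double bond, while in the carbon monoxide C8-O1 rises to a triple bond.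

Where do the structures of this path come from? The saddle point and the minima on both sides were optimised at B3LYP-D3(BJ)/def2-SVP, and every other level here is a single point on those structures. The level is B3LYP-D3(BJ)/def2-SVP in the gas phase and the energies are given in electronic energy, unless something else is named; a barrier is counted from the minimum at the reactant end of the path.

What does a change of level do to the barrier of this step? Five other levels stand beside the geometry's own. To begin, going from B3LYP-D3(BJ)/def2-SVP to B3LYP/def2-SVP//B3LYP-D3(BJ)/def2-SVP, in electronic energy in the gas phase, moves the barrier, counted from the minimum at the reactant end of the path, by 0.2 kcal/mol, which counts as about the same. The next two levels carry one functional name and two basis sets. With the first of this pair, going from B3LYP-D3(BJ)/def2-SVP to M06-2X/6-311+G(d,p)//B3LYP-D3(BJ)/def2-SVP, in electronic energy in the gas phase, lowers the barrier, counted from the minimum at the reactant end of the path, by 2.9 kcal/mol. With its partner, going from B3LYP-D3(BJ)/def2-SVP to M06-2X/6-31G(d)//B3LYP-D3(BJ)/def2-SVP, in electronic energy in the gas phase, moves the barrier, counted from the minimum at the reactant end of the path, by 0.5 kcal/mol, which counts as about the same. Two further functionals complete the set. Here going from B3LYP-D3(BJ)/def2-SVP to ωB97M-V/def2-TZVP//B3LYP-D3(BJ)/def2-SVP, in electronic energy in the gas phase, lowers the barrier, counted from the minimum at the reactant end of the path, by 2.0 kcal/mol. Finally, going from B3LYP-D3(BJ)/def2-SVP to ωB97X-D/6-311+G(d,p)//B3LYP-D3(BJ)/def2-SVP, in electronic energy in the gas phase, raises the barrier, counted from the minimum at the reactant end of the path, by 1.6 kcal/mol.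

How high is the barrier itself at each of the six levels? In the calculation, keeping the structures of the saddle point and of the minima on both sides as B3LYP-D3(BJ)/def2-SVP gave them, the barrier in electronic energy above the minimum at the reactant end of the path in the gas phase is 43.2 kcal/mol at B3LYP-D3(BJ)/def2-SVP, 43.3 kcal/mol at B3LYP/def2-SVP, 40.3 kcal/mol at M06-2X/6-311+G(d,p), 42.7 kcal/mol at M06-2X/6-31G(d), 41.2 kcal/mol at ωB97M-V/def2-TZVP and 44.8 kcal/mol at ωB97X-D/6-311+G(d,p).

What energy separates the two ends of the path, level by level, in the same sequence? The step carries a 34.6 kcal/mol reaction energy in electronic energy between the minima at the two ends of the path at B3LYP-D3(BJ)/def2-SVP in the gas phase. Beside it stands a 32.9 kcal/mol reaction energy in electronic energy between the minima at the two ends of the path at B3LYP/def2-SVP//B3LYP-D3(BJ)/def2-SVP in the gas phase. The pair with one functional name opens with a 25.9 kcal/mol reaction energy in electronic energy between the minima at the two ends of the path at M06-2X/6-311+G(d,p)//B3LYP-D3(BJ)/def2-SVP in the gas phase. Its partner has a 30.6 kcal/mol reaction energy in electronic energy between the minima at the two ends of the path at M06-2X/6-31G(d)//B3LYP-D3(BJ)/def2-SVP in the gas phase. Then comes a 26.3 kcal/mol reaction energy in electronic energy between the minima at the two ends of the path at ωB97M-V/def2-TZVP//B3LYP-D3(BJ)/def2-SVP in the gas phase. The set closes with a 30.8 kcal/mol reaction energy in electronic energy between the minima at the two ends of the path at ωB97X-D/6-311+G(d,p)//B3LYP-D3(BJ)/def2-SVP in the gas phase.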